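A: How high is the barrier for this molecule's ring to move?

B: Begin with the drawing, and we will come to that. Here is the molecule: `[C@@H:4]1([CH2:9][N:6]([C@@H:7](CO/N=C2\CCc3cc(c(OC4CCCC4)cc23)OC)O)[CH2:3][C@@H:1]([O:2]1)[CH3:8])[CH3:5]`

A: Where do the energies and shapes come from?

B: The neural network potential OrbMol v2 gave both geometries and energies.

A: Which part of the drawing moves?

B: The motion is a morpholine ring passing out of its chair. Its atoms run C9-C4-O2-C1-C3-N6, and a bond from N6 back to C9 closes the ring.

A: What sits on that ring?

B: A methyl group, C5, hangs on C4, and another methyl group, C8, hangs on C1, with O2 between those carbons. C3 and C9 are plain methylene groups. N6 carries C7, a stereocentre that holds a hydroxyl group and a methylene group. That methylene leads through an oxygen to the nitrogen of an indanone oxime, and the benzene ring of the indanone bears a methoxy group and a cyclopentyloxy group.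

A: The drawing fixes the stereocentres at C1 and C4, yet it leaves the ring's shape open. Which way do the groups on the ring point at the start, and what are the end points of the step?

B: The chair is the one in which C5 on C4 is equatorial, C8 on C1 is axial and C7 on N6 is equatorial. A chair stands at the start and a twist-boat at the end.

A: Is a chair with an axial methyl group the ring's best chair?

B: A chair with an axial group need not be the lower of the ring's two chairs.

A: How deep is the ring's pucker along the path, and what happens at N6?

B: The ring's puckering amplitude is 0.57 Å in the chair, 0.59 Å at the top and 0.77 Å in the twist-boat. In the chair the total of the bond angles around N6 is about 335°, at the top 332°, in the twist-boat about 340°.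

A: Now, what about the height?

B: Energies are gas-phase electronic energy, measured from the first minimum, except where stated. The chair faces a barrier of 9.5 kcal/mol in electronic energy. The barrier belongs to a single initial conformer.

A: And in free energy?

B: The calculation gives 9.3 kcal/mol as the free energy of activation at 298 K (Grimme's treatment of low modes).

A: Where does the step end?

B: The step ends 4.2 kcal/mol above its start in electronic energy. In free energy at 298 K, the end minus the start is 4.0 kcal/mol. The twist-boat needs 5.3 kcal/mol in electronic energy for the reverse step.

A: What stands behind these energies?

B: The potential was fitted to ωB97M-V/def2-TZVPD.

A: Does the ring go on to its other chair?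

B: The step ends short of the other chair, which was left out.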